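Question: how does the barrier for loss of dihydrogen from `C1COCOC1` change when the geometries stay the same and the level of theory is changed?

Answer. The labelled reaction is `C1C[O:8][CH2:3][O:7]C1>>C1C[O+:8]=[C-:3][O:7]C1.[H][H]`. The reactant is a six-membered ring of four carbon atoms and two oxygen atoms. C3 is a methylene carbon, and it sits between the two ring oxygens O8 and O7. Its other two bonds go to H3a and H3b. Beyond each oxygen the ring continues as a chain of three methylene groups, and these take no part in the step. Both hydrogens leave from the same carbon: C3-H3a breaks, C3-H3b breaks, and H3a-H3b forms. The products are `[H][H]` and the ring `[C-:3]1=[O+:8]CCC[O:7]1`. In that ring C3 carries no hydrogen and is drawn with a formal negative charge beside a positively charged O8, and O8-C3 rises to a double bond. At the saddle point the reacting atoms C3, H3a and H3b form a ring of three atoms.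

How high is the barrier of such a step, and how high do the products lie? For every energy in this answer the level is B3LYP-D3(BJ)/def2-SVP in the gas phase and the energies are given in electronic energy, unless something else is named; a barrier is counted from the minimum at the reactant end of the path. At the level of the geometry itself, the calculation gives a barrier of 82.2 kcal/mol in electronic energy above the minimum at the reactant end of the path at B3LYP-D3(BJ)/def2-SVP in the gas phase. For the products the calculation gives a reaction energy of 60.1 kcal/mol in electronic energy between the minima at the two ends of the path at B3LYP-D3(BJ)/def2-SVP in the gas phase.

What does the same functional give when its dispersion term is left out? The calculation gives a barrier of 82.8 kcal/mol in electronic energy above the minimum at the reactant end of the path at B3LYP/def2-SVP//B3LYP-D3(BJ)/def2-SVP in the gas phase. According to the calculation, going from B3LYP-D3(BJ)/def2-SVP to B3LYP/def2-SVP//B3LYP-D3(BJ)/def2-SVP, in electronic energy in the gas phase, moves the barrier, counted from the minimum at the reactant end of the path, by 0.7 kcal/mol, which counts as about the same. The products then come with a reaction energy of 59.6 kcal/mol in electronic energy between the minima at the two ends of the path at B3LYP/def2-SVP//B3LYP-D3(BJ)/def2-SVP in the gas phase.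

What does the other functional with the other basis set give? The calculation gives a barrier of 87.9 kcal/mol in electronic energy above the minimum at the reactant end of the path at ωB97M-V/def2-TZVP//B3LYP-D3(BJ)/def2-SVP in the gas phase. Here the calculation gives a reaction energy of 58.6 kcal/mol in electronic energy between the minima at the two ends of the path at ωB97M-V/def2-TZVP//B3LYP-D3(BJ)/def2-SVP in the gas phase. For the barrier, going from B3LYP-D3(BJ)/def2-SVP to ωB97M-V/def2-TZVP//B3LYP-D3(BJ)/def2-SVP, in electronic energy in the gas phase, raises the barrier, counted from the minimum at the reactant end of the path, by 5.7 kcal/mol.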